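Student: What has to happen for `N[CH:8]=[O:7]` and `C=[CH:5][O:6]N` to give `C=CO[C@H](N)ON`, and how high is the barrier?

Tutor: Look at the ring of four atoms in which everything changes: C5, O6, C8 and O7. With labels the step is `N[CH:8]=[O:7].C=[CH:5][O:6]N>>C=[CH:5][O:7][C@H:8](N)[O:6]N`. In the reactants, C5 is the vinyl carbon that carries O6, and O6 carries an amino group. C8 is the carbonyl carbon of the amide, double-bonded to O7 and bearing an amino group of its own. In the product, C8 holds both oxygens, and C5 is attached to O7. Two new bonds appear in the drawing: O6-C8 forms and C5-O7 forms. The bond C5-O6 breaks. The double bond C8-O7 drops to a single bond. The vinyl group thus changes its oxygen, and the aminooxy group goes to the carbonyl carbon.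

Several things are open. How long are the three forming and breaking bonds at the saddle point? How far has each come? Does the saddle point look like the reactants or like the product?

On the distances, the calculation gives 1.69 Å for O6-C8 and 1.81 Å for C5-O7 and 1.76 Å for C5-O6 at the transition state. For how far each bond has come we need bond orders: charges are IAO charges and bond orders are Wiberg bond orders in the IAO basis, at B3LYP-D3(BJ)/def2-SVP on the data set's geometries. The calculation gives a bond order of 0.56 for O6-C8 at the transition state, and a bond order of 0.48 for C5-O7. The breaking bond shows a bond order of 0.52 for C5-O6, and the former carbonyl bond keeps a bond order of 1.22 for C8-O7. As shares of each bond's own change: O6-C8 has made 60% of its change in bond order, C5-O7 has made 47% of its change in bond order, and C5-O6 has made 51% of its change in bond order. Over all three, the three forming and breaking bonds have made 53% of their change in bond order on average. On which side it looks like, this is a central transition state.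

How is the charge spread over the four ring atoms? On the amide side the calculation finds C8 with a charge of 0.34 e at the transition state and O7 with a charge of -0.50 e. On the vinyl side it finds C5 with a charge of 0.14 e and O6 with a charge of -0.25 e.

Now your second question, for which a convention is needed: energies are given in electronic energy at B3LYP-D3/TZVP in the gas phase, unless something else is named, and a barrier is counted from the separate reactants, each as the data set optimised it on its own. The energies are the RGD1 data set's own, at B3LYP-D3/TZVP; the set assigned the saddle point to this reaction with a trained classifier and reports no path followed from it at a DFT level; bond orders and charges are ours, at B3LYP-D3(BJ)/def2-SVP on the data set's geometries. For the forward step the calculation gives a 65.2 kcal/mol barrier in electronic energy at B3LYP-D3/TZVP in the gas phase (above the separate reactants, each as the data set optimised it on its own). How do the two sides compare? The calculation gives a reaction energy of 7.1 kcal/mol in electronic energy at B3LYP-D3/TZVP in the gas phase (between the molecules of the two sides, each as the data set optimised it on its own). For the way back it gives a reverse barrier of 58.1 kcal/mol in electronic energy at B3LYP-D3/TZVP in the gas phase (above the product as the data set optimised it on its own).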